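`N#C[C@@H:8]1[C:4](=O)[CH:9]=[C:3]1c1ccc(C(F)(F)F)cc1`

A cyano group and a hydrogen sit on C8, the ring carbon next to the carbonyl carbon C4, and a para-(trifluoromethyl)phenyl group sits on C3, in the reaction `N#C[C@@H:8]1[C:4](=O)[CH:9]=[C:3]1c1ccc(C(F)(F)F)cc1>>N#C/[CH:8]=[C:3](/c1ccc(C(F)(F)F)cc1)[CH:9]=[C:4]=O`. The step drawn here, read from left to right, is an electrocyclic ring opening of a cyclobutenone to a vinylketene. The four ring atoms of the cyclobutenone run C8, C4, C9, C3 and back to C8. C4 carries the carbonyl oxygen and has no other substituent. C9 carries one hydrogen and is joined to C3 by the one carbon-carbon double bond of the ring. C8 is the one stereocentre as drawn, bonded to C4, C3, the cyano carbon and its hydrogen. C3 is therefore the aryl-bearing end of the ring alkene, and it is also bonded to the cyano-bearing carbon. The aryl ring, the trifluoromethyl group and the cyano group show the same bonds on both sides of the drawn reaction. One bond breaks, C4-C8, the ring bond between the carbonyl carbon and the cyano-bearing carbon, and no bond forms between atoms that were apart. The product `N#C/[CH:8]=[C:3](\[CH:9]=[C:4]=O)c1ccc(C(F)(F)F)cc1` is an open chain. In it, C4-C9 rises to a double bond, giving the ketene unit with its two adjacent double bonds at C4. C3-C8 rises to a double bond, a new alkene that carries the cyano group at one end and the aryl group at the other, drawn trans across it. C9-C3 drops to a single bond, and the stereocentre at C8 is gone. Barriers from the minimum at the reactant end of the path, in electronic energy, in the gas phase, on geometries optimised at B3LYP-D3(BJ)/def2-SVP. From M06-2X/def2-TZVP to ωB97M-V/def2-TZVP this step's barrier goes from 23.5 kcal/mol to 24.1 kcal/mol: by +0.6 kcal/mol. Among the 95 steps of its class computed alike the median move is +1.0 kcal/mol; between +0.6 kcal/mol and +1.5 kcal/mol lie eight of ten: this step lies at the lower edge of that span. For a next step of this class computed alike: add the class's median to the barrier at M06-2X/def2-TZVP and allow for 0.5 kcal/mol: in eight of ten or more of these steps the sum lay that near the barrier at ωB97M-V/def2-TZVP. On this step itself 23.5 kcal/mol with the median added gives 24.5 kcal/mol, 0.4 kcal/mol from the 24.1 kcal/mol at ωB97M-V/def2-TZVP: within that allowance; taken as it is, the barrier at M06-2X/def2-TZVP misses that at ωB97M-V/def2-TZVP by 0.6 kcal/mol; this step is one of the 95 steps counted.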